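Start with what the forecaster had on the desk: the structures, the list of bonds that change, the level, the medium and the question. It had no number from the calculation and no picture of the saddle point. The step as drawn is `CO[C@H:4]1[CH:3]=[C:6](OC(C)(C)C)[C:2]1=O>>CO/[CH:4]=[CH:3]/[C:6](OC(C)(C)C)=[C:2]=O`. The step drawn here, read from left to right, is an electrocyclic ring opening of a cyclobutenone to a vinylketene.

Read the drawing the way you would read any starting material. The ring has four carbons. C2 carries the carbonyl oxygen, C4 carries the methoxy group and a hydrogen, C3 is the alkene CH, and C6 is the alkene carbon with the tert-butoxy group. C2-C4 breaks. C2-C6 rises to a double bond, C3-C4 rises to a double bond, and C6-C3 drops to a single bond.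

The forecaster reasoned that the methoxy lone pair would feed into the breaking bond at the transition state. It argued that this help should bring the barrier down. The forecaster expected the tert-butoxy group to help the product side and the later part of the path. It thought that opening the four-membered ring would be the main push. The forecaster concluded that the barrier should sit comfortably below that of a bare cyclobutene opening.

For the breaking bond, the forecaster pictured a bond stretched a long way at the saddle point and still short of broken. It reasoned that help from the methoxy group should make that stretch slightly smaller. The forecaster assumed that the step would be roughly thermoneutral to mildly exothermic once the conjugated ketene formed, and that the bond would be only partway along. It concluded that the transition state should be neither early nor late but central.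

Now for the calculation. Unless something else is named, an energy here is an electronic energy at ωB97M-V/def2-TZVP on geometries from B3LYP-D3(BJ)/def2-SVP in the gas phase, and a barrier is counted from the minimum at the reactant end of the path. Comparing the ring with the open ketene, the step comes with a reaction energy in electronic energy between the minima at the two ends of the path at ωB97M-V/def2-TZVP//B3LYP-D3(BJ)/def2-SVP in the gas phase that comes to 9.9 kcal/mol. At this level the step is uphill, not roughly thermoneutral to mildly exothermic as the forecaster had assumed. For the climb between them, the calculation arrives at a 29.5 kcal/mol barrier in electronic energy above the minimum at the reactant end of the path at ωB97M-V/def2-TZVP//B3LYP-D3(BJ)/def2-SVP in the gas phase. The blind forecast of 24.0 kcal/mol for the barrier in electronic energy above the minimum at the reactant end of the path at ωB97M-V/def2-TZVP//B3LYP-D3(BJ)/def2-SVP in the gas phase lies 5.5 kcal/mol under the calculated value.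

Next comes the bond that actually has to go. The optimised structures have C2-C4 at 1.57 Å at the reactant end of the path and C2-C4 at 2.18 Å at the transition state. On that distance, the forecast of 2.10 Å for C2-C4 is 0.08 Å shorter than the calculated value and counts as a hit.

That leaves the bonding around the ring. The bond orders are of Wiberg's kind, in the IAO basis and the charges are IAO charges, at B3LYP-D3(BJ)/def2-SVP. Along the path the bonds change in one stage. The carbonyl end of the breaking bond shows a charge of 0.31 e on C2 at the reactant end of the path and a charge of 0.26 e on C2 at the transition state. Its methoxy end shows a charge of 0.05 e on C4 at the reactant end of the path and a charge of 0.03 e on C4 at the transition state. For the four changing bonds, the calculation shows C2-C4 with a bond order of 0.36 and C2-C6 with a bond order of 1.28. The other two in the ring are C3-C4 with a bond order of 1.32 and C6-C3 with a bond order of 1.34. C2-C4 stands at 62% of its change in bond order. On the place of the saddle point along the path, the blind forecast that the transition state would be central does not hold: the saddle point is late.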